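Which bonds have to be made and broken in `COc1ccccc1[C:3]#[C:9][CH2:7][O:8][CH:2]=[CH2:1]>>COc1ccccc1[C:3]([CH2:1][CH:2]=[O:8])=[C:9]=[CH2:7]`? Read the two sides atom by atom and you find that C1-C3 forms and O8-C7 breaks. That is one bond made and one bond lost, and every other change is a change of bond order along the chain between them.

What does the left side give you to work with? You have an aryl ring with a methoxy group, and on the ring carbon next to that group stands C3. C3 is triple-bonded to C9, C9 is joined to the methylene carbon C7, C7 to the ether oxygen O8, and O8 to the vinyl group, which is C2 with its terminal methylene C1. Now walk along the chain: C1, C2, O8, C7, C9, C3. The two ends of that walk are the atoms that become bonded, and at the saddle point the reacting atoms form a ring of six atoms.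

What happens to the remaining bonds? C2-O8 rises to a double bond and C1-C2 drops to a single bond, so the vinyl end turns into an aldehyde group, tied to C3 through C1. At the other end, C9-C3 drops from a triple to a double bond and C7-C9 rises to a double bond, so C3, C9 and C7 end up as an allene with C7 as its terminal methylene. Where is the aryl ring on the right? It stays on C3, and the methoxy group stays on the ring. Count the atoms on both sides and you see that the product is an isomer of the reactant.

So how high is the barrier to this reorganisation? Energies are electronic, at B3LYP-D3(BJ)/def2-SVP; the barrier is counted from the minimum at the reactant end of the path; each number in a solvent rests on single points at the gas-phase geometries and is set against the gas phase; 0.5 kcal/mol or less counts as about the same. The calculation finds a barrier of 27.6 kcal/mol in the gas phase. With the conductor-like model, acetonitrile lowers the barrier by 0.3 kcal/mol; toluene lowers it by 0.2 kcal/mol: both count as about the same as in the gas phase. With SMD, acetonitrile leaves the barrier unchanged to the tenth of a kcal/mol; toluene lowers it by 0.2 kcal/mol: both count as about the same as in the gas phase. Which of the two continuum models is used, the conductor-like one or SMD, moves the barrier by no more than 0.5 kcal/mol for either solvent. The charges are IAO charges. The labelled atoms are C1 and C2 of the vinyl group, the ether oxygen O8, the methylene carbon C7, and C9 and C3 of the triple bond, and at them C1-C3 forms, O8-C7 breaks, C2-O8 and C7-C9 rise to double bonds, C1-C2 drops to a single bond and C9-C3 drops from a triple to a double bond. At the transition state the labelled atoms bear 0.17 e more charge, signs aside, than at the reactant end of the path. Of every 100 steps computed alike whose labelled atoms bear over 0.10 e more charge, signs aside, at the transition state, acetonitrile in the conductor-like model lowers the barrier in 64, leaves it about the same in 21 and raises it in 15: this step is one of the 21 with about the same barrier; in SMD acetonitrile leaves this step's barrier about the same.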